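Let us put the step on the board and read it slowly: `C[CH2:5][OH:6].C/[N:3]=[CH:7]/c1ccc(F)cc1>>C[CH:5]=[O:6].C[NH:3][CH2:7]c1ccc(F)cc1`. On the left, C5 carries a methyl group, H5 and the oxygen O6, and O6 carries H6. In the partner, N3 carries a methyl group, C7 carries H and the fluorophenyl ring, and a double bond joins N3 to C7. The step drawn here, read from left to right, is an uncatalysed transfer of two hydrogens from an alcohol to an imine.

We follow the two hydrogens through the labels. H5 goes from C5 to C7, and H6 goes from O6 to N3. The bonds H5-C7 and H6-N3 form; H5-C5 and O6-H6 break. In the same step, C5-O6 rises to a double bond and C7-N3 drops to a single bond.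

The saddle point and the minima on both sides were optimised at B3LYP-D3(BJ)/def2-SVP, and every other level we consider is a single point on those geometries. How high is this saddle point? And what number does each of the other levels give for it?

One convention before any number: unless the sentence names something else, read every energy as electronic energy at B3LYP-D3(BJ)/def2-SVP in the gas phase and every barrier as measured from the separated molecules. We begin where the geometry was found, and the calculation gives a 19.9 kcal/mol barrier at B3LYP-D3(BJ)/def2-SVP in the gas phase, in electronic energy, above the separated molecules. Next comes a 29.6 kcal/mol barrier at B3LYP/6-31G(d)//B3LYP-D3(BJ)/def2-SVP in the gas phase, in electronic energy, above the separated molecules. Another functional and another basis set give a 29.6 kcal/mol barrier at M06-2X/6-311+G(d,p)//B3LYP-D3(BJ)/def2-SVP in the gas phase, in electronic energy, above the separated molecules. Changing the basis set of that level gives a 30.2 kcal/mol barrier at M06-2X/def2-TZVP//B3LYP-D3(BJ)/def2-SVP in the gas phase, in electronic energy, above the separated molecules. A final single point, on the basis set of the geometry's own level, gives a 23.8 kcal/mol barrier at ωB97X-D/def2-SVP//B3LYP-D3(BJ)/def2-SVP in the gas phase, in electronic energy, above the separated molecules.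

Now we turn to the two ends of the step, taking the levels in the same sequence. The starting level carries a -2.2 kcal/mol reaction energy at B3LYP-D3(BJ)/def2-SVP in the gas phase, in electronic energy, between the separate, relaxed molecules of the two sides. Next we have a -1.2 kcal/mol reaction energy at B3LYP/6-31G(d)//B3LYP-D3(BJ)/def2-SVP in the gas phase, in electronic energy, between the separate, relaxed molecules of the two sides. After that comes a -1.2 kcal/mol reaction energy at M06-2X/6-311+G(d,p)//B3LYP-D3(BJ)/def2-SVP in the gas phase, in electronic energy, between the separate, relaxed molecules of the two sides. The change of basis set gives a -0.7 kcal/mol reaction energy at M06-2X/def2-TZVP//B3LYP-D3(BJ)/def2-SVP in the gas phase, in electronic energy, between the separate, relaxed molecules of the two sides. The final single point gives a -4.3 kcal/mol reaction energy at ωB97X-D/def2-SVP//B3LYP-D3(BJ)/def2-SVP in the gas phase, in electronic energy, between the separate, relaxed molecules of the two sides.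

Back to the saddle point, where we lay each barrier beside the one from the geometry's own level. From B3LYP-D3(BJ)/def2-SVP to B3LYP/6-31G(d)//B3LYP-D3(BJ)/def2-SVP the barrier, counted from the separated molecules, rises by 9.7 kcal/mol; both barriers are in electronic energy in the gas phase. For the next level, from B3LYP-D3(BJ)/def2-SVP to M06-2X/6-311+G(d,p)//B3LYP-D3(BJ)/def2-SVP the barrier, counted from the separated molecules, rises by 9.7 kcal/mol; both barriers are in electronic energy in the gas phase. With the change of basis set, from B3LYP-D3(BJ)/def2-SVP to M06-2X/def2-TZVP//B3LYP-D3(BJ)/def2-SVP the barrier, counted from the separated molecules, rises by 10.3 kcal/mol; both barriers are in electronic energy in the gas phase. And for the final single point, from B3LYP-D3(BJ)/def2-SVP to ωB97X-D/def2-SVP//B3LYP-D3(BJ)/def2-SVP the barrier, counted from the separated molecules, rises by 3.9 kcal/mol; both barriers are in electronic energy in the gas phase.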